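`C/[N:2]=[N+:7](\C)[N-:1]C.N#CC[CH:8]=[CH2:5]>>C[N:2]1[N:7](C)[N:1](C)[C@@H:8](CC#N)[CH2:5]1`

`C/[N:2]=[N+:7](\C)[N-:1]C.O=[N+]([O-])[CH:8]=[CH2:5]>>C[N:2]1[N:7](C)[N:1](C)[C@@H:8]([N+](=O)[O-])[CH2:5]1`

The two reactions drawn here belong to one class: read from left to right, each is a 1,3-dipolar cycloaddition of an azimine to an alkene.

What stays the same in both members is the azimine: a chain of three nitrogens, N2, N7 and N1, each carrying one methyl group. As drawn, N2 is doubly bonded to N7, the central N7 bears a formal positive charge, and the terminal N1 bears a formal negative charge. The alkene has the same reacting part in both members: a terminal methylene carbon, C5, doubly bonded to C8. In each member two new bonds form, N2-C5 and N1-C8, and no bond breaks as drawn. N2-N7 drops to a single bond, and C5-C8 drops to a single bond. The one group that is changed stands on C8, an atom of the new bond N1-C8. In the cyanomethyl member C8 carries a methylene group, and the cyano group is attached to that methylene carbon. In the nitro member C8 is bonded directly to the nitrogen of the nitro group. Each product is a saturated ring of five atoms, three nitrogens in a row and two carbons, with no formal charge on any ring atom. A methyl group stands on each ring nitrogen, and the varied group stays on C8, next to the ring methylene C5.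

The barriers are given in electronic energy, in the gas phase; the two barriers have the same kind of zero: the separated molecules; which barrier is the lower is said only for gaps over 1.0 kcal/mol; the geometries come from B3LYP-D3(BJ)/def2-SVP for both levels.

The cyanomethyl member comes to a barrier of 12.1 kcal/mol at B3LYP-D3(BJ)/def2-SVP, the nitro member to one of 2.4 kcal/mol; the gap is 9.7 kcal/mol, and the lower barrier is the nitro member's.

The cyanomethyl member's barrier stands at 17.2 kcal/mol and the nitro member's at 8.7 kcal/mol at ωB97M-V/def2-TZVP; the nitro member's is the lower by 8.5 kcal/mol.

With the change of level the cyanomethyl member's barrier moves by +5.1 kcal/mol and the nitro member's by +6.3 kcal/mol; the nitro member's barrier less the cyanomethyl member's makes a gap of -9.7 kcal/mol before the change and of -8.5 kcal/mol after, a move of 1.2 kcal/mol.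

Taking the counted pairs of the class together, 192 pairs of 165 reactions, by size, the median move is 7.7 kcal/mol for a barrier and 0.8 kcal/mol for a gap, and eight gaps of ten move by 1.4 kcal/mol or less; the order that is called at B3LYP-D3(BJ)/def2-SVP, in 120 pairs, stands at ωB97M-V/def2-TZVP in 94, is turned round in none and is too close to call in 26; this pair is one of those counted.

If a further pair of this class is in question, the gap at B3LYP-D3(BJ)/def2-SVP stands for the gap at ωB97M-V/def2-TZVP, give or take 1.4 kcal/mol in eight cases of ten; the barriers themselves move at least twice as far: 7.7 kcal/mol in the median against 0.8 kcal/mol; these numbers leave aside how near either level comes to the truth.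

Worked on this pair: a move of 1.2 kcal/mol, within the allowance of 1.4 kcal/mol; the pair's order holds: the nitro member has the lower barrier at B3LYP-D3(BJ)/def2-SVP and at ωB97M-V/def2-TZVP.

How often such an estimate holds was counted on some computed cases of the class; for further cases it may hold less often.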